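Note to self, one step, read straight from the drawing: `c1ccc(cc1)/C=C/C=C/C(/[CH:5]=[CH:1]/c1ccccc1)=O.[CH:8]1[CH:4]=[CH:7]C[CH:9]=1.c1(c(=O)c(c1Nc1ccccc1)=O)Nc1ccccc1>>c1cccc(/C=C/C=C/C(=O)[C@H:5]2[C@H:1](c3ccccc3)[C@@H:7]3[CH:4]=[CH:8][C@H:9]2C3)c1.c1(c(c(c1=O)Nc1ccccc1)Nc1ccccc1)=O`

C1 carries a phenyl group. C5 carries the ketone carbonyl, and on the far side of that carbonyl runs a chain of two alkenes capped by a second phenyl group. In the cyclopentadiene, C7 and C9 are the outer carbons of the diene, joined through a methylene carbon, and C4 and C8 sit between them. The diphenylsquaramide has a phenyl group on each of its two nitrogen atoms, and it appears unchanged on both sides of the arrow.

Read left to right, the step is a Diels-Alder reaction of an unsaturated carbonyl compound with a squaramide beside it.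

C1-C7 forms, and so does C5-C9. C5-C1 drops to a single bond, C7-C4 becomes a single bond, C8-C9 falls to a single bond, and C4-C8 becomes a double bond.

The forecaster was shown the drawings, the changing bonds, the method and what was asked, but no number. The forecaster reasoned that the two amide hydrogens of the squaramide would bind the ketone oxygen. That contact should polarise the reacting alkene and should make C1 the electrophilic end. The forecaster expected C7 to attack C1 first, so that C1-C7 would be clearly ahead of C5-C9 in the transition state. The phenyl group on C1 should keep that bond from getting very short. A neutral donor should be much weaker than a strong Lewis acid, so the forecaster expected a moderate imbalance between the two bonds.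

The forecaster judged the alkene a rather poor dienophile, since its extended conjugation would be lost. It thought cyclopentadiene very reactive and expected moderate activation from the squaramide. The forecaster assumed that the partners would lie associated in the minimum that the barrier counts from, which would remove the gain of bringing them together.

How high is the step?

The neural network potential OrbMol v2 gave the structures and energies. The potential was trained to match ωB97M-V/def2-TZVPD. Energies and geometries both include a correction from a small network taught on like steps at the potential's target DFT level.

Now the geometry. The optimised structure has 2.01 Å for C1-C7 and 2.51 Å for C5-C9 at the transition state.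

The guess of 2.08 Å for C1-C7 turned out 0.07 Å too long.

The forecast of 2.62 Å for C5-C9 turned out 0.11 Å too long.

Next, how far each bond has changed. Bond orders are Wiberg's, computed with GFN2-xTB.

For the two forming bonds the computation returns a bond order of 0.40 for C1-C7 in the transition structure and a bond order of 0.18 for C5-C9. The alkene of the substrate shows a bond order of 1.39 for C5-C1. Around the diene carbons there is a bond order of 1.40 for C7-C4, a bond order of 1.38 for C4-C8 and a bond order of 1.53 for C8-C9.

In the product the new bonds appear as C1-C7 at 1.57 Å at the path's product end and C5-C9 at 1.58 Å at the path's end.

The scale is gas-phase electronic energy, from the minimum at the start of the path; at the reactant end the molecules form a single complex.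

The step needs an 18.4 kcal/mol barrier. One arrangement and conformer of the partners was followed, and a lower one is not ruled out.

The blind forecast of 16.0 kcal/mol for the barrier came out 2.4 kcal/mol too low.

The energy balance of the step is an energy change of -17.1 kcal/mol from the first minimum to the last, where the products stay together as one complex. Not drawn is a hydrogen bond at all three points, from a hydrogen on nitrogen of the diphenylsquaramide to a carbonyl oxygen (two bonds from C5). A hydrogen bond that is not drawn joins another hydrogen on nitrogen of the diphenylsquaramide to a carbonyl oxygen (two bonds from C5) at all three points. The carbonyl group on the alkene lies away from the diene (exo), and the other approach is not told here.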